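`N#CC/[CH:6]=[CH:4]\[CH2:1][O:7][CH:2]=[CH2:9]>>N#CC[C@@H:6]([CH2:9][CH:2]=[O:7])[CH:4]=[CH2:1]`

`c1ccc(O/[CH:6]=[CH:4]\[CH2:1][O:7][CH:2]=[CH2:9])cc1>>c1ccc(O[C@H:6]([CH2:9][CH:2]=[O:7])[CH:4]=[CH2:1])cc1`

The pair shown is made of two reactions of a single class: from left to right as drawn, a Claisen-type [3,3]-sigmatropic rearrangement of an allyl vinyl or allyl aryl ether, sulfide or amine each time.

The single change between the two structures is the group on C6: a cyanomethyl group in the cyanomethyl member, a phenoxy group in the phenoxy member. Left-hand side, both members: an open-chain ether, with O7 joining a vinyl unit (C2 and C9) to an allyl chain that runs C1, C4, C6. Right-hand side, both members: an aldehyde with C2 as its carbonyl carbon, hanging through C9 from C6, and C6 now also carries a vinyl unit made of C4 and C1. Bond bookkeeping, the same for both: C9-C6 is the new bond, and O7-C1 is lost. C2-O7 rises to a double bond, and so does C1-C4. C9-C2 drops to a single bond, and so does C4-C6. Now the group's position, which is on an atom whose bonds change, on both sides. On the left-hand side it sits on the alkene carbon C6; on the right-hand side it sits on the same carbon, which holds the new bond to C9. The cyanomethyl group is attached to C6 through its methylene carbon, the phenoxy group through its oxygen.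

Reaction energies are ranked with their signs, the more negative being the lower, and not ranked at 1.0 kcal/mol or less apart; the structures of reactants and products were optimised once, at B3LYP-D3(BJ)/def2-SVP, and their harmonic frequencies come from that level too; a reaction energy is, for both members, the difference between the reactant and the product, each at its lowest located minimum, left-hand side subtracted from right-hand side; what is compared throughout is the reaction energy at B3LYP-D3(BJ)/def2-SVP in the gas phase; free energy is meant at 298.15 K, with each molecule as an ideal gas at 1 atm.

In electronic energy, -19.4 kcal/mol is computed as the reaction energy of the cyanomethyl member, -14.6 kcal/mol as that of the phenoxy member; the difference comes to 4.8 kcal/mol, and the lower value belongs to the cyanomethyl member.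

In free energy the cyanomethyl member shows a reaction energy of -19.0 kcal/mol, the phenoxy member one of -15.1 kcal/mol: the cyanomethyl member is lower in reaction energy by 3.9 kcal/mol.

The phenoxy member's reaction energy less the cyanomethyl member's equals the energy of an exchange on paper, in which the phenoxy member's reaction runs forwards and the cyanomethyl member's backwards.

On going from electronic energy to free energy the reaction energy of the cyanomethyl member shifts by +0.4 kcal/mol, the one of the phenoxy member by -0.5 kcal/mol; with its sign, the difference is +4.8 kcal/mol before and +3.9 kcal/mol after the change, 0.9 kcal/mol apart.

For this class the count runs over 1,477 pairs, which draw on 1,515 reactions: a reaction energy shifts by 0.7 kcal/mol in the median, a difference by 0.6 kcal/mol (sizes only); eight in ten differences change by 1.2 kcal/mol at most; of 1,083 pairs with a lower member in electronic energy, that member is still the lower in free energy in 939, the other one in none, and the call is too close in 144; this pair was itself counted.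

Given a further pair from this class, the difference in electronic energy is kept as the estimate in free energy, with 1.2 kcal/mol either way covering eight cases out of ten; in 939 of the 1,083 ranked pairs the lower member stays the same; for a single reaction energy the median shift is 0.7 kcal/mol, above the difference's 0.6 kcal/mol yet under two times that; the accuracy of the harmonic treatment is not what these counts test.

This pair's own difference changes by 0.9 kcal/mol between the two settings, within the rule's 1.2 kcal/mol; in electronic energy as in free energy, the lower reaction energy belongs to the cyanomethyl member.

How often such an estimate holds was counted on some computed cases of the class; for further cases it may hold less often.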